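`C[C:6](C)=[N+:3]=[N-:4].COC[C:9]#[C:7]C>>COC[C:9]1=[C:7](C)[C:6](C)(C)[N:3]=[N:4]1`

`C[C:6](C)=[N+:3]=[N-:4].CC[C:9]#[C:7]C>>CC[C:9]1=[C:7](C)[C:6](C)(C)[N:3]=[N:4]1`

Each of the two reactions drawn here, read from left to right, is a 1,3-dipolar cycloaddition of a diazo compound to an alkyne.

The single change between the two structures lies on C9 of the alkyne, an atom that gains a bond in the reaction: the methoxymethyl member bears a methoxymethyl group there, the ethyl member an ethyl group. In the methoxymethyl group a methylene carbon links C9 to an oxygen atom, which carries a methyl group; in the ethyl group the methylene carbon on C9 carries a methyl group directly. Everything else is common to the two reactions. The diazo compound is the same molecule in each, with two methyl groups on C6, a positive formal charge on N3 and a negative formal charge on N4. The alkyne has its triple bond between C7 and C9, and C7 bears a methyl group. Two bonds form: C6-C7 joins the carbon end of the diazo compound to the alkyne, and N4-C9 joins its terminal nitrogen to the other alkyne carbon. The C6-N3 bond drops to a single bond, and C7-C9 drops to a double bond. Each product is a ring of five atoms, C6, C7, C9, N4 and N3, with a double bond between C7 and C9 and another between N3 and N4; the substituents stay on their atoms.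

Both members' barriers are counted from the separated molecules; the energies at both levels rest on the geometries optimised at B3LYP-D3(BJ)/def2-SVP; two barriers that lie 1.0 kcal/mol or less apart count as too close to call; all barriers here are electronic energies in the gas phase. For the methoxymethyl member the barrier at B3LYP-D3(BJ)/def2-SVP is 10.6 kcal/mol, for the ethyl member it is 12.8 kcal/mol: the methoxymethyl member has the lower barrier, by 2.2 kcal/mol. At B3LYP-D3(BJ)/def2-TZVP one finds a barrier of 12.6 kcal/mol for the methoxymethyl member and of 14.9 kcal/mol for the ethyl member; the methoxymethyl member's is the lower by 2.3 kcal/mol. Going from B3LYP-D3(BJ)/def2-SVP to B3LYP-D3(BJ)/def2-TZVP, the barrier of the methoxymethyl member moves by +2.0 kcal/mol, that of the ethyl member by +2.1 kcal/mol; the ethyl member's barrier less the methoxymethyl member's makes a gap of +2.2 kcal/mol before the change and of +2.3 kcal/mol after, a move of 0.1 kcal/mol. Across 407 counted pairs of 380 reactions in this class, 2.5 kcal/mol is the median size of a barrier's move and 0.4 kcal/mol that of a gap's; eight of ten gaps move by 1.0 kcal/mol or less; 282 of the pairs have a gap that is called at B3LYP-D3(BJ)/def2-SVP: at B3LYP-D3(BJ)/def2-TZVP the order is kept in 247 of these, turned round in 1 and too close to call in 34; this pair is among those counted. If a further pair of this class is in question, what the gap is at B3LYP-D3(BJ)/def2-SVP serves as the estimate at B3LYP-D3(BJ)/def2-TZVP, and eight of ten stay within 1.0 kcal/mol of that; a single barrier is another matter: its median move, 2.5 kcal/mol, is at least twice the gap's, 0.4 kcal/mol; how true either level is lies outside these numbers. The gap of this pair moves by 0.1 kcal/mol, which lies within the 1.0 kcal/mol that covers eight cases of ten; the order of the two holds, with the methoxymethyl member the lower at B3LYP-D3(BJ)/def2-SVP as at B3LYP-D3(BJ)/def2-TZVP.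

How often such an estimate holds was counted on some computed cases of the class; for further cases it may hold less often.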